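The bonds to be made and broken carry their atom labels in the reaction `c1cc[n:5]c(C2OCCO2)c1.C[C:6](=[O:9])[O:1][OH:3]>>c1cc[n+:5]([O-:3])c(C2OCCO2)c1.C[C:6]([OH:9])=[O:1]`. As drawn, from left to right, this step is an oxidation of a pyridine at nitrogen to its N-oxide by a peracid. Two bonds form, N5-O3 and H3-O9, and two break, O3-H3 and O3-O1. One reactant is a pyridine, a six-membered ring of five carbons and N5. N5 has two ring neighbours, both carbons, and it carries neither a hydrogen nor a formal charge. One of these neighbours bears one hydrogen. The other bears a dioxolane ring, a five-membered ring of three carbons and two oxygens, attached through the carbon that stands between the two oxygens. The second reactant is peracetic acid. Its carbon C6 bears a methyl group, a double bond to O9 and a single bond to O1; O1 is joined to O3, and O3 to H3. In the step, O3 passes from O1 to N5, and H3 passes from O3 to O9. O3 ends as a terminal oxygen on N5, with a formal minus charge on O3 and a formal plus charge on N5. The other product is acetic acid. In it, C6-O9 drops to a single bond and O1-C6 rises to a double bond, with O9 as the hydroxyl oxygen bearing H3 and O1 as the carbonyl oxygen. No structure was relaxed in a solvent model: each such model acts on the gas-phase geometries as they are; a barrier is counted from the separated molecules; one level serves throughout, B3LYP-D3(BJ)/def2-SVP, and the energies are electronic. This step's barrier stands at 8.0 kcal/mol in the gas phase and at 6.3 kcal/mol in a conductor-like polarizable continuum model of toluene; the shift with the change of medium is -1.7 kcal/mol. With 57 steps of this class counted, a median shift of -2.4 kcal/mol is found, and a span of -2.8 kcal/mol to -1.7 kcal/mol for eight of ten; this step belongs to those counted and lies at the upper edge of that span. Turning to a further step of this class, to get the barrier in the conductor-like model of toluene, take 2.4 kcal/mol off the one in the gas phase, plus or minus 0.7 kcal/mol, the span's greatest distance from the median; what the margin covers is the shift's spread among the counted steps, not a model's error. On the present step 8.0 kcal/mol less 2.4 kcal/mol comes out at 5.6 kcal/mol, and the calculation in the conductor-like model of toluene has 6.3 kcal/mol; the gap, 0.7 kcal/mol, lies inside the margin; without the 2.4 kcal/mol of the rule the gap is 1.7 kcal/mol. With the geometries unchanged, a better level, ωB97M-V/def2-TZVP, gives this step a gas-phase barrier of 20.3 kcal/mol.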